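What happens to the atoms in this step, and how high is its barrier?

Start with the groups that sit on and next to the reacting atoms in the drawing: `CN(C)C(=O)C[C@:7]1([N:6](C)C)[N:9]=[N:8]1>>CN(C)C(=O)C[C:7][N:6](C)C.[N:9]#[N:8]`. As drawn, from left to right, this step is a loss of dinitrogen from a diazirine to a carbene.

C7 is the ring carbon of the reactant, and it carries four bonds: one each to N8 and N9 within the ring, one to N6, and one to a methylene carbon. N6 is the nitrogen of a dimethylamino group, which places an amine nitrogen with two methyl groups directly on C7. The methylene carbon leads on to the carbonyl carbon of a dimethylamide group. The ring as drawn has three atoms, C7, N8 and N9, and N9 and N8 are joined by a double bond. Each of those two nitrogens is bonded to C7 and to its neighbour in the ring, and to nothing else.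

Now the changes. Two bonds break: C7-N9 and C7-N8. The ring is then open, and N8 and N9 leave as a separate molecule; N9-N8, drawn double in the ring, is drawn triple in that molecule. C7-N6 is drawn as a single bond on both sides of the arrow. The methylene link, the carbonyl group and the methyl groups stay as drawn. The organic product, `C[N:6](C)[C:7]CC(=O)N(C)C`, has C7 as a carbene carbon that bears two substituents, N6 and the methylene carbon; beside it stands `N#N`.

Geometries from B3LYP-D3(BJ)/def2-SVP; on them electronic energies in the gas phase, barriers from the reactant at its lowest located minimum. The barrier of this step: 16.3 kcal/mol at B3LYP-D3(BJ)/def2-SVP; 12.9 kcal/mol at B3LYP-D3(BJ)/def2-TZVP; the move, -3.4 kcal/mol. Over 56 steps of the class, computed alike, that change has a median of -4.4 kcal/mol; its middle eight tenths run from -5.3 kcal/mol to -3.3 kcal/mol: this step lies inside that span. A next step of this class computed alike: its barrier at B3LYP-D3(BJ)/def2-SVP plus the class's median, give or take 1.1 kcal/mol, is what to expect at B3LYP-D3(BJ)/def2-TZVP: it held in eight of ten or more of these steps. For this step the sum is 11.9 kcal/mol and the barrier at B3LYP-D3(BJ)/def2-TZVP 12.9 kcal/mol: 1.0 kcal/mol apart, within the allowance; taken as it is, the barrier at B3LYP-D3(BJ)/def2-SVP misses that at B3LYP-D3(BJ)/def2-TZVP by 3.4 kcal/mol; this step is one of the 56 steps counted.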